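Start with what sits on the reacting atoms in `O=C1CC[N+:7](=[CH2:3])[N-:2]1.CO[C:8]#[C:1]C>>CO[C:8]1=[C:1](C)[N:2]2C(=O)CC[N:7]2[CH2:3]1`. On the left, C3 is a bare methylene carried by the positive ring nitrogen N7. The neighbouring ring nitrogen N2 bears the negative charge and stands next to the ring carbonyl group. On the alkyne, C8 carries the methoxy group and C1 carries the methyl group. Which bonds must form? C3-C8 and N2-C1 are the new bonds, C1-C8 drops to a double bond, and C3-N7 drops to a single bond. As drawn, from left to right, this step is a 1,3-dipolar cycloaddition of an azomethine imine to an alkyne.

What would you expect from these structures alone? The forecaster reasoned that the methoxy group would push density toward C1. Pairing C1 with C3 would then suit the polarity, and the drawn pairing should pay a penalty. The forecaster judged the dipole reactive and the alkyne easy to approach. The forecaster concluded that this reactivity would outweigh the penalty. Over the whole step, two pi bonds should give way to two sigma bonds, and the dipole would lose its charge separation. The forecaster expected a strongly exothermic step. The product alkene and the fused rings should give some of that gain back.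

Now for the calculation. From here on, unless the sentence names something else, read every energy as electronic energy at ωB97M-V/def2-TZVP on geometries from B3LYP-D3(BJ)/def2-SVP in the gas phase and every barrier as measured from the separated molecules. How high is the saddle point? The calculation finds a 9.3 kcal/mol barrier in electronic energy above the separated molecules at ωB97M-V/def2-TZVP//B3LYP-D3(BJ)/def2-SVP in the gas phase. The blind forecast of 19.0 kcal/mol for the barrier in electronic energy above the separated molecules at ωB97M-V/def2-TZVP//B3LYP-D3(BJ)/def2-SVP in the gas phase turned out 9.7 kcal/mol too high.

What do you get once vibrations enter? First on the ladder stands a 10.4 kcal/mol barrier in electronic energy with zero-point energy above the separated molecules at ωB97M-V/def2-TZVP//B3LYP-D3(BJ)/def2-SVP in the gas phase. Then comes a 9.8 kcal/mol barrier in enthalpy above the separated molecules at ωB97M-V/def2-TZVP//B3LYP-D3(BJ)/def2-SVP in the gas phase. The next rung is a 24.0 kcal/mol barrier in free energy (harmonic, 1 atm) above the separated molecules at ωB97M-V/def2-TZVP//B3LYP-D3(BJ)/def2-SVP in the gas phase. Switch the standard state and you find a 22.1 kcal/mol barrier in free energy (harmonic, 1 M) above the separated molecules at ωB97M-V/def2-TZVP//B3LYP-D3(BJ)/def2-SVP in the gas phase.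

The treatment of low modes after Grimme places each vibration's entropy between that of a harmonic oscillator and that of a free rotor, the softer the vibration the closer to the rotor, while zero-point energy and enthalpy stay harmonic. With that treatment you arrive at a 23.9 kcal/mol barrier in free energy (low modes after Grimme, 1 atm) above the separated molecules at ωB97M-V/def2-TZVP//B3LYP-D3(BJ)/def2-SVP in the gas phase. At the other standard state the figure is a 22.0 kcal/mol barrier in free energy (low modes after Grimme, 1 M) above the separated molecules at ωB97M-V/def2-TZVP//B3LYP-D3(BJ)/def2-SVP in the gas phase.

And where do you start counting? The two partners also form a complex, and from that minimum you get a 17.4 kcal/mol barrier in electronic energy above the complex of the two partners at ωB97M-V/def2-TZVP//B3LYP-D3(BJ)/def2-SVP in the gas phase. The same zero brings a 19.1 kcal/mol barrier in free energy (low modes after Grimme, 1 M) above the complex of the two partners at ωB97M-V/def2-TZVP//B3LYP-D3(BJ)/def2-SVP in the gas phase. Counted from the complex of the two partners the barrier in electronic energy at B3LYP-D3(BJ)/def2-SVP in the gas phase is 9.7 kcal/mol higher than counted from the separated molecules. One caution: in a basis of this size each partner borrows the other's basis functions once the two are close, which lowers the complex and the transition state by a few kcal/mol against the separated molecules (basis-set superposition).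

Where does the step lead? The path ends at a -56.0 kcal/mol reaction energy in electronic energy between the minima at the two ends of the path at ωB97M-V/def2-TZVP//B3LYP-D3(BJ)/def2-SVP in the gas phase. The geometry level gives a -55.5 kcal/mol reaction energy in electronic energy between the minima at the two ends of the path at B3LYP-D3(BJ)/def2-SVP in the gas phase. The full step comes to a -64.7 kcal/mol reaction energy in electronic energy between the separate, relaxed molecules of the two sides at ωB97M-V/def2-TZVP//B3LYP-D3(BJ)/def2-SVP in the gas phase. The blind forecast of -52.0 kcal/mol for the reaction energy in electronic energy between the separate, relaxed molecules of the two sides at ωB97M-V/def2-TZVP//B3LYP-D3(BJ)/def2-SVP in the gas phase turned out 12.7 kcal/mol too high.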